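Bonds to break in `C[N:6](C)[C@@:9]1(COc2ccccc2)[N:3]=[N:8]1>>C[N:6](C)[C:9]COc1ccccc1.[N:3]#[N:8]`: C9-N3 and C9-N8, and no new bond forms between separate atoms.

As drawn, from left to right, this step is a loss of dinitrogen from a diazirine to a carbene.

The reactant `C[N:6](C)[C:9]1(COc2ccccc2)[N:3]=[N:8]1` holds a three-membered ring of C9, N3 and N8, with N3 and N8 joined by a double bond and each bonded to C9. Neither ring nitrogen carries a substituent. C9 holds two groups outside the ring. One is a dimethylamino group, attached through N6, which bears the two methyl groups. The other is a phenoxymethyl group: a methylene carbon on C9, then an ether oxygen, then a phenyl ring. No atom on either side is drawn with a formal charge. Once both ring bonds to C9 are gone, N3 and N8 leave as `N#N`, drawn with a triple bond between them. The organic fragment is `C[N:6](C)[C:9]COc1ccccc1`, where C9 has two neighbours, N6 and the methylene carbon, and stands as the carbene centre.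

Barriers are heights above the reactant at its lowest located minimum; the barriers told here are electronic energies, all at B3LYP-D3(BJ)/def2-SVP; the structures are the gas-phase ones throughout, and a solvent model is laid on them in single-point calculations. This step's barrier is 15.3 kcal/mol in a conductor-like polarizable continuum model of acetonitrile and 14.6 kcal/mol in the SMD (solvation model based on density) continuum model of acetonitrile: the change of model shifts the barrier by -0.7 kcal/mol. Across the 105 steps counted in this class, eight of ten shifts lie from +0.1 kcal/mol to +1.0 kcal/mol, around a median of +0.6 kcal/mol; this step, itself counted, lies below that span. For a further step that belongs to this class, add 0.6 kcal/mol to the value in the conductor-like model of acetonitrile, and the result estimates that step's barrier in the SMD model of acetonitrile, plus or minus 0.5 kcal/mol (so far does the span reach from its median); the margin speaks of the shift alone and leaves open whether either model is right; at 0.5 kcal/mol the margin is over half of the median's 0.6 kcal/mol: the rule says which way the barrier shifts rather than how far. Taking this step as the case, 15.3 kcal/mol plus 0.6 kcal/mol is 15.9 kcal/mol; computed in the SMD model of acetonitrile, the barrier is 14.6 kcal/mol, a distance of 1.3 kcal/mol, outside the margin; had nothing been added, only 0.7 kcal/mol would lie between the two: this step is served better without the rule.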